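We start with what the drawing gives us. On the board stands the diene `[CH2:8]=[CH:7]/[CH:9]=[CH:1]/[N+](=O)[O-]`, with the nitro group on C1, a reacting atom, and a methylene end at C8. Its partner in one member is the aldehyde `CC(=O)OCC=O`, and in the other member it is the aldehyde `O=CC(F)F`. Let us write the acetoxymethyl case in full: `O=[N+]([O-])/[CH:1]=[CH:9]/[CH:7]=[CH2:8].CC(=O)OC[CH:6]=[O:3]>>CC(=O)OC[C@H:6]1[CH2:8][CH:7]=[CH:9][C@H:1]([N+](=O)[O-])[O:3]1`. Two bonds form, C8-C6 and C1-O3, while C6-O3, C1-C9 and C7-C8 drop to single bonds and C7-C9 rises to a double bond. The ring that closes has six atoms, one of them O3.

The one change between the members sits directly on C6, an atom that gains a bond. The acetoxymethyl group reaches C6 through its methylene, and the difluoromethyl group reaches it through the carbon that bears the two fluorines.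

The forecaster reasoned that the nitro group would make C1 strongly electrophilic (a mistake, since that group makes C9 and C8 the electrophilic carbons) and that O3 would engage C1 at the outset. On that premise, the forecaster judged that the barrier would hang mainly on the willingness of O3 to donate toward C1. It expected the two fluorines on the carbon next to C6 to drain electron density from O3. A mild pull should come from the acetoxymethyl group, it thought, mistakenly placing the ester oxygen one carbon further away, when that oxygen sits on the carbon next to C6 just as the fluorines do. The forecaster concluded that the acetoxymethyl member would have the lower barrier, and it guessed a size for the gap.

Unless the sentence names something else, read every energy as electronic energy at ωB97M-V/def2-TZVP on geometries from B3LYP-D3(BJ)/def2-SVP in the gas phase and every barrier as measured from the separated molecules. The blind forecast that the acetoxymethyl member would have the lower barrier does not hold: the barrier in electronic energy above the separated molecules at ωB97M-V/def2-TZVP//B3LYP-D3(BJ)/def2-SVP in the gas phase for the acetoxymethyl member, 25.7 kcal/mol, is higher than that for the difluoromethyl member, 23.2 kcal/mol. As to the size of the gap, the blind forecast of 2.0 kcal/mol for the gap by which the acetoxymethyl member would lie below the other, both barriers taken in electronic energy above the separated molecules at ωB97M-V/def2-TZVP//B3LYP-D3(BJ)/def2-SVP in the gas phase, came out 4.5 kcal/mol too large. Set side by side in the calculation, the barrier in electronic energy above the separated molecules at ωB97M-V/def2-TZVP//B3LYP-D3(BJ)/def2-SVP in the gas phase of the acetoxymethyl member lies 2.5 kcal/mol above that of the difluoromethyl member.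

Now the transition states, one member beside the other. The bond to ask about next is C8-C6, on the carbon that carries the change, and then C1-O3, at the oxygen of that same carbonyl. We also want the charges on the four atoms that carry these two bonds. Bond orders are Wiberg bond orders in the IAO basis and charges are IAO charges, at B3LYP-D3(BJ)/def2-SVP. Going through all of this for the pair, the two members are about the same in the mean share of their change in bond order that the two forming bonds have made, the charge on C8, the charge on C1, the charge on C6, the charge on O3 and the synchronicity, all at the transition state.

How does the step end, once the ring has closed? For the two ring products, the reaction energy in electronic energy between the separate, relaxed molecules of the two sides at ωB97M-V/def2-TZVP//B3LYP-D3(BJ)/def2-SVP in the gas phase for the difluoromethyl member, -37.4 kcal/mol, is lower than that for the acetoxymethyl member, -33.4 kcal/mol. The geometry's own method gives a second pair of barriers, where the barrier in electronic energy above the separated molecules at B3LYP-D3(BJ)/def2-SVP in the gas phase for the acetoxymethyl member, 18.4 kcal/mol, is higher than that for the difluoromethyl member, 16.7 kcal/mol.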